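`[CH:8]#[N+:7][O-:9].N#CC[N:5]=[CH2:3]>>N#CC[N:5]1[CH:8]=[N:7][O:9][CH2:3]1`

`C[C:8]#[N+:7][O-:9].N#CC[N:5]=[CH2:3]>>C[C:8]1=[N:7][O:9][CH2:3][N:5]1CC#N`

As drawn, from left to right, either reaction is a 1,3-dipolar cycloaddition of a nitrile oxide to an imine.

The one difference between the drawings is at C8: it carries a hydrogen atom in the hydrogen member and a methyl group in the methyl member. Each member starts from a nitrile oxide and the same imine. In the nitrile oxide, C8 is triple-bonded to N7, which bears the positive charge, and N7 is bonded to O9, which bears the negative charge. The imine has a double bond N5-C3, with C3 a methylene end and N5 carrying a methylene that holds a cyano group. In both members two bonds form, C8-N5 and O9-C3, and no bond breaks outright. C8-N7 becomes a double bond and N5-C3 drops to a single bond. The changed group sits directly on C8, an atom that takes a new bond. Each product is a five-membered ring of N5, C8, N7, O9 and C3, with the cyano-bearing side chain on N5 and the hydrogen atom or methyl group on C8.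

The geometries come from B3LYP-D3(BJ)/def2-SVP for both levels; a barrier means, for both members, the height above the separated molecules; all barriers here are electronic energies in the gas phase; two barriers that lie 1.0 kcal/mol or less apart count as too close to call.

The hydrogen member's barrier stands at 13.6 kcal/mol and the methyl member's at 12.5 kcal/mol at B3LYP/def2-SVP: the methyl member has the lower one, by 1.1 kcal/mol.

The hydrogen member comes to a barrier of 8.4 kcal/mol at B3LYP-D3(BJ)/def2-SVP, the methyl member to one of 5.8 kcal/mol; the gap is 2.6 kcal/mol, and the lower barrier is the methyl member's.

Set against B3LYP/def2-SVP, B3LYP-D3(BJ)/def2-SVP moves the hydrogen member's barrier by -5.2 kcal/mol and the methyl member's by -6.7 kcal/mol; with its sign, as the methyl member's barrier less the hydrogen member's, the gap reads -1.1 kcal/mol and then -2.6 kcal/mol: a move of 1.5 kcal/mol.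

Over 70 counted pairs, made of 61 reactions of this class, 7.5 kcal/mol is the median size of a barrier's move and 1.1 kcal/mol that of a gap's; eight of ten gaps move by 1.8 kcal/mol or less; 50 of the pairs have a gap that is called at B3LYP/def2-SVP: at B3LYP-D3(BJ)/def2-SVP the order is kept in 47 of these, turned round in none and too close to call in 3; the count holds this pair too.

If a further pair of this class is in question, the gap at B3LYP/def2-SVP carries over to B3LYP-D3(BJ)/def2-SVP as it is, within 1.8 kcal/mol in eight cases of ten; a barrier by itself moves by 7.5 kcal/mol in the median, at least twice as far as a gap (1.1 kcal/mol); the 1.8 kcal/mol comes from the spread of the gaps' moves and holds nothing of the error of either level.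

This pair's gap moves by 1.5 kcal/mol, within the 1.8 kcal/mol that eight of ten keep; the pair's order holds: the methyl member has the lower barrier at B3LYP/def2-SVP and at B3LYP-D3(BJ)/def2-SVP.

How often such an estimate holds was counted on some computed cases of the class; for further cases it may hold less often.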